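I start with the drawing: `O=[N+]([O-])[C@H:7]1[CH2:1][C:2](c2ccccc2)=[N:6]1>>O=[N+]([O-])/[CH:7]=[N:6]\[C:2](c1ccccc1)=[CH2:1]`. The ring on the left has four atoms: C7, C1, C2 and N6. The nitro group sits on C7, which also carries one hydrogen. The phenyl group sits on C2. C1 is a methylene carbon, joined to both C7 and C2. N6 bears no substituent and links C7 to C2.

Now I read across to the right side. The C1-C7 bond breaks, and the ring is gone. C1 is now a methylene end. The C1-C2 bond rises to a double bond. The N6-C7 bond rises to a double bond. The C2-N6 bond drops to a single bond. The nitro group stays on C7 and the phenyl group stays on C2. So one chain remains, with N6 in its middle.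

The step drawn here, read from left to right, is a four-electron ring opening of a 1-azetine.

The saddle point and the minima on both sides were optimised at B3LYP-D3(BJ)/def2-SVP. The other two levels are single points on those geometries. I have three questions. How high is the barrier at the geometry's own level? What does each of the other levels give? How far does each one stand from the geometry's own level?

Barriers are counted from the reactant at its lowest located minimum; unless something else is named they are given in electronic energy, in the gas phase, at B3LYP-D3(BJ)/def2-SVP.

I begin with the level that found the geometry. The calculation gives a 35.1 kcal/mol barrier in electronic energy above the reactant at its lowest located minimum at B3LYP-D3(BJ)/def2-SVP in the gas phase. Now I keep the structures and change the level. The saddle point carries a 38.1 kcal/mol barrier in electronic energy above the reactant at its lowest located minimum at PBE0-D3(BJ)/def2-TZVP//B3LYP-D3(BJ)/def2-SVP in the gas phase. I change the level once again. This time the saddle point carries a 39.4 kcal/mol barrier in electronic energy above the reactant at its lowest located minimum at ωB97M-V/def2-TZVP//B3LYP-D3(BJ)/def2-SVP in the gas phase.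

Next I turn to the two ends of the step, the ring and the chain. I keep the same order of levels. The step comes with a reaction energy of 3.4 kcal/mol in electronic energy between the separate, relaxed molecules of the two sides at B3LYP-D3(BJ)/def2-SVP in the gas phase. Then comes a reaction energy of 9.4 kcal/mol in electronic energy between the separate, relaxed molecules of the two sides at PBE0-D3(BJ)/def2-TZVP//B3LYP-D3(BJ)/def2-SVP in the gas phase. The third entry is a reaction energy of 8.5 kcal/mol in electronic energy between the separate, relaxed molecules of the two sides at ωB97M-V/def2-TZVP//B3LYP-D3(BJ)/def2-SVP in the gas phase.

That leaves the third question, and I go back to the barrier. I take the levels in the same order. Going from B3LYP-D3(BJ)/def2-SVP to PBE0-D3(BJ)/def2-TZVP//B3LYP-D3(BJ)/def2-SVP, in electronic energy in the gas phase, raises the barrier, counted from the reactant at its lowest located minimum, by 2.9 kcal/mol. One level remains. Going from B3LYP-D3(BJ)/def2-SVP to ωB97M-V/def2-TZVP//B3LYP-D3(BJ)/def2-SVP, in electronic energy in the gas phase, raises the barrier, counted from the reactant at its lowest located minimum, by 4.3 kcal/mol.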